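What could the forecaster see, and what not? It saw the reactant `C[N:6](C)[C:8](=O)[C:5](C)(C)[OH:2]` and the product `C[N:6](C)[C:5](C)(C)[C:8](=O)[OH:2]`, the list of bonds that change, and the method to be used. It saw no energy, no distance and no bond order.

The drawn structures say this much. In the reactant the hydroxyl oxygen O2 sits on C5, a carbon that also bears two methyl groups, and the dimethylamino nitrogen N6 sits on the carbonyl carbon C8. In the product the two groups have changed places. C5-N6 forms and C8-O2 forms. C5-O2 breaks and N6-C8 breaks. The four reacting atoms make a ring of four at the saddle point.

What did the forecaster make of that? The forecaster pictured both migrating atoms bridging the bond between C5 and C8 at once. It reasoned that each of them would have to be partly bonded to two carbons in a puckered small ring, so the barrier should come out high. The forecaster thought that the two methyl groups on C5 would help that carbon to carry positive character as O2 departs. It thought that the carbonyl group would make C8 open to the incoming oxygen. The forecaster judged that the two sides should lie close in energy, so the transition state should be central. From that it expected C5-O2 to be stretched and C8-O2 to stand at a like length, somewhat the shorter of the two.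

What has to be known first? The geometry of the one picture at the saddle point. The calculation gives C5-N6 at 2.41 Å and C8-O2 at 1.56 Å and C5-O2 at 2.20 Å and N6-C8 at 1.48 Å at the transition state. How do the two oxygen distances stand to each other? Here C5-O2 at the transition state, 2.20 Å, is longer than C8-O2, 1.56 Å.

Distances alone do not say how much bonding there is, and a second measure is needed: the charges are IAO charges and the bond orders are of Wiberg's kind, in the IAO basis, at B3LYP-D3(BJ)/def2-SVP on the data set's geometries. On the two bonds of the oxygen: C5-O2 has made 78% of its change in bond order at the transition state, and C8-O2 has made 62% of its change in bond order. On the two bonds of the nitrogen: C5-N6 has made 18% of its change in bond order, and N6-C8 has made 30% of its change in bond order. Over the whole ring, the four forming and breaking bonds have made 47% of their change in bond order on average. Where does the charge sit? The calculation finds C5 with a charge of 0.26 e and O2 with a charge of -0.59 e.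

Now the energies, and with them the question of what they mean: the level is B3LYP-D3/TZVP in the gas phase and the energies are given in electronic energy, unless something else is named; a barrier is counted from the reactant as the data set optimised it on its own. The RGD1 data set reports no path followed from this saddle point at a DFT level; it assigned the saddle point to this reaction with a trained classifier; the energies, at B3LYP-D3/TZVP, are the set's own, and the bond orders and charges are ours, at B3LYP-D3(BJ)/def2-SVP on the set's geometries. How high is the saddle point? The calculation gives a barrier of 74.6 kcal/mol in electronic energy at B3LYP-D3/TZVP in the gas phase (above the reactant as the data set optimised it on its own). How do the two sides compare? It gives a 2.5 kcal/mol reaction energy in electronic energy at B3LYP-D3/TZVP in the gas phase (between the molecules of the two sides, each as the data set optimised it on its own). And the way back? That comes out as a 72.1 kcal/mol reverse barrier in electronic energy at B3LYP-D3/TZVP in the gas phase (above the product as the data set optimised it on its own).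

What remains is the account, item by item. On the breaking bond of the oxygen: the blind forecast of 1.95 Å for C5-O2 at the transition state was 0.25 Å too short. On its forming bond: the forecast of 1.90 Å for C8-O2 was 0.34 Å too long. On the position of the saddle point: the blind forecast that the transition state would be central holds: this is a central transition state. On the height: the blind forecast of 58.0 kcal/mol for the barrier in electronic energy at B3LYP-D3/TZVP in the gas phase (above the reactant as the data set optimised it on its own) was 16.6 kcal/mol too low.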